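Student: For `[CH:9]#[N+:5][NH-:3].C[Si](C)(C)O[CH:8]=[CH2:2]>>C[Si](C)(C)O[C@@H:8]1[NH:3][N:5]=[CH:9][CH2:2]1`, which bonds have to be made and broken, and how high is the barrier?

Tutor: Two bonds have to be made, C9-C2 and N3-C8. As drawn, from left to right, this step is a 1,3-dipolar cycloaddition of a nitrile imine to an alkene. Take the two molecules in turn. One of them, `[CH:9]#[N+:5][NH-:3]`, is a chain of three heavy atoms: C9, N5 and N3. C9 carries one hydrogen and is joined by a triple bond to N5, which bears the formal positive charge. N3, at the other end of the chain, carries one hydrogen and the formal negative charge. The other molecule, `C[Si](C)(C)O[CH:8]=[CH2:2]`, has a double bond between two carbons, C2-C8. C2 is a bare methylene end. C8 carries one hydrogen and an oxygen, and that oxygen is joined to a silicon with three methyl groups.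

Now match the ends. C9, the carbon end of the chain, meets C2, the methylene end, and that is the new bond C9-C2. N3, the nitrogen end of the chain, meets C8, the carbon with the oxygen, and that is the new bond N3-C8. Nothing breaks outright in this step. C2-C8 drops to a single bond. C9-N5, triple on the left of the drawing, is double on the right. N5-N3 is drawn single on both sides. At the saddle point the reacting atoms form a ring of five atoms.

The product, `C[Si](C)(C)O[C@@H:8]1[NH:3][N:5]=[CH:9][CH2:2]1`, holds a new five-membered ring. C8, its one stereocentre as drawn, bears the oxygen with its silicon group, and the formal charges of the chain are gone.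

The geometries come from B3LYP-D3(BJ)/def2-SVP; the barriers, electronic energies in the gas phase, count from the separated molecules. The barrier of this step: 9.6 kcal/mol at M06-2X/def2-TZVP; 8.2 kcal/mol at ωB97M-V/def2-TZVP; the move, -1.4 kcal/mol. For that change the class's median is -1.2 kcal/mol over 173 steps computed alike; eight of ten lie between -1.7 kcal/mol and -0.7 kcal/mol; this step lies inside that span. Add the class's median to a barrier at M06-2X/def2-TZVP: in eight of ten or more of these steps the sum lay within 0.5 kcal/mol of the barrier at ωB97M-V/def2-TZVP; on a next step of the class allow for as much. For this step too the sum came within the allowance: 8.4 kcal/mol, 0.2 kcal/mol from its barrier at ωB97M-V/def2-TZVP; taken as it is, the barrier at M06-2X/def2-TZVP misses that at ωB97M-V/def2-TZVP by 1.4 kcal/mol; this step is one of the 173 steps counted.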